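I start with the bonds that have to be made in `C/[CH:6]=[S+:5]/[O-:8].FC(F)(F)[C:1]#[CH:7]>>C[C@H:6]1[S:5][O:8][CH:7]=[C:1]1C(F)(F)F`: C6-C1 and O8-C7. C6-S5 drops to a single bond. C1-C7 is drawn triple on the left and double on the right. C6 carries the methyl group, C1 carries the trifluoromethyl group, and C7 keeps its hydrogen. C6 and O8 are the two ends of the sulfine, joined through S5. C1 and C7 are the two alkyne carbons. So the new bonds link end to end, and a ring closes through C6, S5, O8, C7 and C1. As drawn, from left to right, this step is a 1,3-dipolar cycloaddition of a sulfine (a thiocarbonyl oxide) to an alkyne. At the saddle point the reacting atoms form a ring of five atoms.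

I take the saddle point and the minima on both sides from one optimisation, at B3LYP-D3(BJ)/def2-SVP in gas phase. Every other level here is a single point on those structures. That leaves me with plain questions. How high is the barrier at the level of the geometry? What does each single point do to that number? And what becomes of the reaction energy? I settle the convention now: what follows is electronic energy at B3LYP-D3(BJ)/def2-SVP in the gas phase wherever nothing else is named, with each barrier counted from the separated molecules.

I go through the shifts one level at a time, by the names of the levels, and I stick to that order. I begin with this one: set against B3LYP-D3(BJ)/def2-SVP, B3LYP/6-31G(d)//B3LYP-D3(BJ)/def2-SVP raises the barrier, counted from the separated molecules, by 7.0 kcal/mol, both in electronic energy in the gas phase. The second name on my list brings this: set against B3LYP-D3(BJ)/def2-SVP, PBE0-D3(BJ)/def2-TZVP//B3LYP-D3(BJ)/def2-SVP raises the barrier, counted from the separated molecules, by 7.6 kcal/mol, both in electronic energy in the gas phase. For the third single point, I note this: set against B3LYP-D3(BJ)/def2-SVP, ωB97X-D/6-311+G(d,p)//B3LYP-D3(BJ)/def2-SVP raises the barrier, counted from the separated molecules, by 7.3 kcal/mol, both in electronic energy in the gas phase. The fourth keeps that name and takes another basis set: set against B3LYP-D3(BJ)/def2-SVP, ωB97X-D/def2-TZVP//B3LYP-D3(BJ)/def2-SVP raises the barrier, counted from the separated molecules, by 13.2 kcal/mol, both in electronic energy in the gas phase.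

Now I want the barriers themselves, in the same order. My starting point is a barrier of 5.8 kcal/mol in electronic energy above the separated molecules at B3LYP-D3(BJ)/def2-SVP in the gas phase. The first single point gives a barrier of 12.8 kcal/mol in electronic energy above the separated molecules at B3LYP/6-31G(d)//B3LYP-D3(BJ)/def2-SVP in the gas phase. The second gives a barrier of 13.4 kcal/mol in electronic energy above the separated molecules at PBE0-D3(BJ)/def2-TZVP//B3LYP-D3(BJ)/def2-SVP in the gas phase. The third comes out as a barrier of 13.1 kcal/mol in electronic energy above the separated molecules at ωB97X-D/6-311+G(d,p)//B3LYP-D3(BJ)/def2-SVP in the gas phase. The fourth closes the list with a barrier of 19.0 kcal/mol in electronic energy above the separated molecules at ωB97X-D/def2-TZVP//B3LYP-D3(BJ)/def2-SVP in the gas phase.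

That leaves the reaction energies, and I keep the order once more. I write down a reaction energy of -73.2 kcal/mol in electronic energy between the separate, relaxed molecules of the two sides at B3LYP-D3(BJ)/def2-SVP in the gas phase. Next stands a reaction energy of -65.1 kcal/mol in electronic energy between the separate, relaxed molecules of the two sides at B3LYP/6-31G(d)//B3LYP-D3(BJ)/def2-SVP in the gas phase. Then I have a reaction energy of -61.9 kcal/mol in electronic energy between the separate, relaxed molecules of the two sides at PBE0-D3(BJ)/def2-TZVP//B3LYP-D3(BJ)/def2-SVP in the gas phase. The fourth entry is a reaction energy of -68.4 kcal/mol in electronic energy between the separate, relaxed molecules of the two sides at ωB97X-D/6-311+G(d,p)//B3LYP-D3(BJ)/def2-SVP in the gas phase. I end with a reaction energy of -57.7 kcal/mol in electronic energy between the separate, relaxed molecules of the two sides at ωB97X-D/def2-TZVP//B3LYP-D3(BJ)/def2-SVP in the gas phase.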